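`COC[N:7]=[N+:8]=[N-:2].CC(=O)[C:4](C)=[CH2:9]`

The ring in which the bonds change has five atoms, N7, N8, N2, C9 and C4, and it can be read off the step as drawn: `COC[N:7]=[N+:8]=[N-:2].CC(=O)[C:4](C)=[CH2:9]>>COC[N:7]1[N:8]=[N:2][CH2:9][C@:4]1(C)C(C)=O`. The step drawn here, read from left to right, is a 1,3-dipolar cycloaddition of an azide to an alkene. N7 carries the methoxymethyl group, C4 carries a methyl and an acetyl group, and C9 is a methylene end. Two bonds form, N7-C4 and N2-C9, so the five atoms close into a ring. C4-C9 drops to a single bond, and so does N7-N8. The transition state is s-trans: the non-reacting carbonyl group on C4 has its oxygen on the side of its bond to C4 away from the double bond C4-C9.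

How high is the saddle point of this step? And how far does that figure move with the kind of energy, the level and the medium? Energies are given in electronic energy at ωB97M-V/def2-TZVP//B3LYP-D3(BJ)/def2-SVP in the gas phase and a barrier is counted from the separated molecules, unless something else is named. The calculation assigns the step an 18.1 kcal/mol barrier at ωB97M-V/def2-TZVP//B3LYP-D3(BJ)/def2-SVP in the gas phase, in electronic energy, above the separated molecules.

The next kind of energy gives a 19.0 kcal/mol barrier at ωB97M-V/def2-TZVP//B3LYP-D3(BJ)/def2-SVP in the gas phase, in electronic energy with zero-point energy, above the separated molecules. At B3LYP-D3(BJ)/def2-SVP in the gas phase, electronic energy with zero-point energy in place of electronic energy moves the barrier, counted from the separated molecules, by 0.9 kcal/mol: the two values count as about the same. Enthalpy comes next, with an 18.5 kcal/mol barrier at ωB97M-V/def2-TZVP//B3LYP-D3(BJ)/def2-SVP in the gas phase, in enthalpy, above the separated molecules. At B3LYP-D3(BJ)/def2-SVP in the gas phase, enthalpy in place of electronic energy moves the barrier, counted from the separated molecules, by 0.4 kcal/mol: the two values count as about the same.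

The free energy of activation is the Gibbs free energy of the transition state minus that of the reactants in their standard state, the quantity that enters the rate constant of transition state theory. For this step the figure is a 31.9 kcal/mol barrier at ωB97M-V/def2-TZVP//B3LYP-D3(BJ)/def2-SVP in the gas phase, in free energy (harmonic, 1 atm), above the separated molecules. At B3LYP-D3(BJ)/def2-SVP in the gas phase, free energy (harmonic, 1 atm) in place of electronic energy raises the barrier, counted from the separated molecules, by 13.8 kcal/mol. A different handling of the low vibrations gives a 32.6 kcal/mol barrier at ωB97M-V/def2-TZVP//B3LYP-D3(BJ)/def2-SVP in the gas phase, in free energy (low modes after Grimme, 1 atm), above the separated molecules. At B3LYP-D3(BJ)/def2-SVP in the gas phase, free energy (low modes after Grimme, 1 atm) in place of electronic energy raises the barrier, counted from the separated molecules, by 14.5 kcal/mol. A change of standard state leads to a 30.0 kcal/mol barrier at ωB97M-V/def2-TZVP//B3LYP-D3(BJ)/def2-SVP in the gas phase, in free energy (harmonic, 1 M), above the separated molecules and, with the low vibrations handled the other way, to a 30.7 kcal/mol barrier at ωB97M-V/def2-TZVP//B3LYP-D3(BJ)/def2-SVP in the gas phase, in free energy (low modes after Grimme, 1 M), above the separated molecules.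

The method can also be exchanged while the structures stay in place. Keeping the structures of the saddle point and of the minima on both sides as B3LYP-D3(BJ)/def2-SVP gave them, the barrier in electronic energy above the separated molecules in the gas phase is 11.2 kcal/mol at B3LYP-D3(BJ)/def2-SVP, 10.6 kcal/mol at B3LYP-D3(BJ)/6-31G(d), 17.0 kcal/mol at M06-2X/6-311+G(d,p) and 18.1 kcal/mol at ωB97M-V/def2-TZVP. Set against the geometry's own level, in electronic energy in the gas phase, the change from B3LYP-D3(BJ)/def2-SVP to B3LYP-D3(BJ)/6-31G(d)//B3LYP-D3(BJ)/def2-SVP moves the barrier, counted from the separated molecules, by 0.6 kcal/mol: the two values count as about the same. With the other change of functional, in electronic energy in the gas phase, the change from B3LYP-D3(BJ)/def2-SVP to M06-2X/6-311+G(d,p)//B3LYP-D3(BJ)/def2-SVP raises the barrier, counted from the separated molecules, by 5.8 kcal/mol.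

Two solvents, each in two continuum models, make up the last comparison. For the first solvent, at B3LYP-D3(BJ)/def2-SVP, in electronic energy, a conductor-like polarizable continuum model of acetonitrile in place of the gas phase raises the barrier, counted from the separated molecules, by 1.3 kcal/mol, while at B3LYP-D3(BJ)/def2-SVP, in electronic energy, the SMD (solvation model based on density) continuum model of acetonitrile in place of the gas phase moves the barrier, counted from the separated molecules, by 0.1 kcal/mol: the two values count as about the same. For the second, at B3LYP-D3(BJ)/def2-SVP, in electronic energy, a conductor-like polarizable continuum model of toluene in place of the gas phase moves the barrier, counted from the separated molecules, by 0.7 kcal/mol: the two values count as about the same, while at B3LYP-D3(BJ)/def2-SVP, in electronic energy, the SMD (solvation model based on density) continuum model of toluene in place of the gas phase moves the barrier, counted from the separated molecules, by 0.5 kcal/mol: the two values count as about the same.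

The step ends with a -20.9 kcal/mol reaction energy at ωB97M-V/def2-TZVP//B3LYP-D3(BJ)/def2-SVP in the gas phase, in electronic energy, between the minima at the two ends of the path. The path also shows a -16.0 kcal/mol reaction energy at B3LYP-D3(BJ)/def2-SVP in the gas phase, in electronic energy, between the minima at the two ends of the path.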